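`C[BH-:5](C)[N+:8](c1ccco1)=[CH2:2]>>C[B:5](C)[N:8](c1ccco1)[CH3:2]`

`CC(=O)OC[N+:8]([BH-:5](C)C)=[CH2:2]>>CC(=O)OC[N:8]([B:5](C)C)[CH3:2]`

One class holds both reactions shown: taken from left to right as drawn, either one is a hydride shift from boron to carbon in the Lewis adduct of a borane and an imine.

The single change between the two structures is the group on N8. In the 2-furyl member that group is a furan ring, bonded to N8 through the ring carbon next to the ring oxygen; in the acetoxymethyl member it is a methylene carbon bonded to N8 and to the ester oxygen of an acetate, whose carbonyl carbon and remaining atoms stand further off. N8 is an atom whose bonds change, and the group sits on it on the left-hand and on the right-hand side alike. The left-hand side of each reaction is one molecule with two formal charges: B5, negative, bears two methyl groups and H5 and is bonded to N8; N8, positive, is double-bonded to the methylene end C2. The right-hand side is one neutral molecule, in which B5 has three neighbours, its two methyl groups and N8, and C2 is a methyl carbon on N8. In both members the right-hand side has the new bond H5-C2; B5-H5 is lost, and C2-N8 drops to a single bond.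

The four numbers rest on the structures optimised at B3LYP-D3(BJ)/def2-SVP; the four reaction energies are electronic energies, computed for the gas phase; right-hand side less left-hand side, taken between the reactant and the product, each at its lowest located minimum: that is either member's reaction energy; lower means more negative or less positive, and a lower member is named only where the two differ by more than 1.0 kcal/mol. The 2-furyl member's reaction energy at B3LYP/def2-SVP amounts to -37.9 kcal/mol, the acetoxymethyl member's to -40.2 kcal/mol: a difference of 2.3 kcal/mol, and the acetoxymethyl member lies lower. The 2-furyl member has a reaction energy of -37.3 kcal/mol at B3LYP-D3(BJ)/def2-SVP, the acetoxymethyl member one of -39.8 kcal/mol; the difference comes to 2.5 kcal/mol, and the lower value belongs to the acetoxymethyl member. On paper, the acetoxymethyl member's reaction forwards and the 2-furyl member's backwards add up to an exchange, whose energy is the acetoxymethyl member's reaction energy less the 2-furyl member's. The step from B3LYP/def2-SVP to B3LYP-D3(BJ)/def2-SVP changes the reaction energy of the 2-furyl member by +0.6 kcal/mol and that of the acetoxymethyl member by +0.4 kcal/mol; the difference reads -2.3 kcal/mol at B3LYP/def2-SVP and -2.5 kcal/mol at B3LYP-D3(BJ)/def2-SVP and so changes by 0.2 kcal/mol. Within the class (115 counted pairs from 80 reactions), a reaction energy shifts by 0.4 kcal/mol in the median, a difference by 0.3 kcal/mol (sizes only); eight in ten differences change by 0.6 kcal/mol at most; 78 pairs can be ranked at B3LYP/def2-SVP, and at B3LYP-D3(BJ)/def2-SVP the ranking is unchanged in 73, reversed in none and lost, as too close, in 5; that count includes this pair. Given a further pair from this class, estimate the difference at B3LYP-D3(BJ)/def2-SVP by the one at B3LYP/def2-SVP; eight times out of ten the two lie within 0.6 kcal/mol; the lower member stays the lower in 73 of 78 pairs that can be ranked; for a single reaction energy the median shift is 0.4 kcal/mol, above the difference's 0.3 kcal/mol yet under two times that; the counts compare one setting with the other and give no verdict on either level. The rule, applied to this pair, misses by 0.2 kcal/mol, within the 0.6 kcal/mol allowed; at B3LYP/def2-SVP as at B3LYP-D3(BJ)/def2-SVP, the lower reaction energy belongs to the acetoxymethyl member.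

How often such an estimate holds was counted on some computed cases of the class; for further cases it may hold less often.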